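Which groups sit on or next to the reacting atoms in `O=[C:4]1[O:2][CH2:9][C@H:8]1OC(F)(F)F>>O=[C:4]=[O:2].FC(F)(F)O[CH:8]=[CH2:9]`?

The step drawn here, read from left to right, is a loss of carbon dioxide from a beta-lactone ([2+2] cycloreversion to an alkene).

C8 carries one hydrogen and a trifluoromethoxy group, bound through its oxygen, and it is a stereocentre. Its neighbour C4 is the carbonyl carbon of the lactone. O2 is the ring oxygen, and C9 is a methylene carbon bonded to O2 and C8.

What is each molecule on the two sides? On the left stands one molecule, `O=C1OC[C@H]1OC(F)(F)F`, a lactone with a four-membered ring and one substituent. On the right stand two: `O=C=O`, carbon dioxide, and `C=COC(F)(F)F`, trifluoromethoxyethene.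

Which bonds are gone, and which are new? C8-C4 breaks and C9-O2 breaks, and the ring opens into the two product molecules. No bond on the right joins two atoms that stand apart on the left. C8-C9 rises to a double bond, the one of the alkene. O2-C4 rises to a double bond, and C4 ends up with two doubly bound oxygens, O2 and the former carbonyl oxygen.

What becomes of the stereocentre? In the alkene, C8 is a doubly bound carbon and no stereocentre, and C9 is the methylene end.

All energies are electronic energies in the gas phase; by reaction energy is meant the difference between the separate, relaxed molecules of the two sides; both levels are run on one set of geometries, from B3LYP-D3(BJ)/def2-SVP.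

For this step the calculation gives a reaction energy of -19.9 kcal/mol at B3LYP/def2-SVP and of -16.7 kcal/mol at B3LYP-D3(BJ)/def2-SVP: the reaction energy shifts by +3.2 kcal/mol.

For this class (172 counted steps), the median shift is +4.2 kcal/mol, with eight of ten between +3.4 kcal/mol and +4.8 kcal/mol; this step, one of those counted, lies under that span.

For a further step of this class, add 4.2 kcal/mol to the value at B3LYP/def2-SVP, and the result estimates its reaction energy at B3LYP-D3(BJ)/def2-SVP, usually to within 0.8 kcal/mol, that span's farthest reach from its median; such a margin covers the move from one level to the other and says nothing of the error left at the second.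

Worked on this step, -19.9 kcal/mol plus 4.2 kcal/mol makes -15.7 kcal/mol, where B3LYP-D3(BJ)/def2-SVP gives -16.7 kcal/mol, 1.0 kcal/mol away, outside the margin.

How often such an estimate holds was counted on some computed cases of the class; for further cases it may hold less often.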